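`N#Cc1ccc([C:5](=[O:9])[SiH3:7])cc1>>N#Cc1ccc([C:5][O:9][SiH3:7])cc1`

`CC(C)(C)[C:5](=[O:9])[SiH3:7]>>CC(C)(C)[C:5][O:9][SiH3:7]`

One class holds both reactions shown: taken from left to right as drawn, either one is a 1,2-shift of silicon from carbon to oxygen in an acylsilane.

The single change between the two reactions is the group on C5: a cyano-bearing benzene ring in the 4-cyanophenyl member, a tert-butyl group in the tert-butyl member. On the left-hand side of each reaction stands an acylsilane, in which C5 is doubly bonded to O9 and singly bonded to Si7, and Si7 bears three hydrogens. On the right-hand side stands an isomer of it, in which C5 has only two neighbours, O9 and the changed group. In both members, the right-hand side has the new Si7-O9 bond, Si7-C5 is lost, and C5-O9 drops to a single bond. The changed group is bonded directly to C5 on both sides, on an atom whose bonds change, and it is one atom away from O9. In the 4-cyanophenyl member, a ring carbon is the point of attachment, and the cyano group stands on the ring carbon opposite it. In the tert-butyl member, the point of attachment is a carbon bearing three methyl groups.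

Both reaction energies are defined alike: the difference between the reactant and the product, each at its lowest located minimum, with the left-hand side subtracted; two reaction energies within 1.0 kcal/mol of each other are too close to call; otherwise the more negative one is named as the lower; the structures of reactants and products were optimised once, at B3LYP-D3(BJ)/def2-SVP, and their harmonic frequencies come from that level too; only the kind of energy changes; level and medium stay B3LYP-D3(BJ)/def2-SVP and the gas phase; the conditions behind a free energy are an ideal gas at 1 atm for each molecule, and 298.15 K. Taken in electronic energy, the reaction energy is 32.7 kcal/mol in the 4-cyanophenyl member's case and 35.9 kcal/mol in the tert-butyl member's; the 4-cyanophenyl member's reaction energy is the lower of the two, by 3.2 kcal/mol. The reaction energies in free energy are 32.8 kcal/mol (the 4-cyanophenyl member) and 35.1 kcal/mol (the tert-butyl member); the 4-cyanophenyl member's reaction energy is the lower of the two, by 2.3 kcal/mol. The tert-butyl member's reaction energy less the 4-cyanophenyl member's equals the energy of an exchange on paper, in which the tert-butyl member's reaction runs forwards and the 4-cyanophenyl member's backwards. As the kind of energy changes, the 4-cyanophenyl member's reaction energy shifts by +0.1 kcal/mol, the tert-butyl member's by -0.8 kcal/mol; that takes the difference from +3.2 kcal/mol to +2.3 kcal/mol: a change of 0.9 kcal/mol. The count for this class covers 98 pairs built from 80 reactions: a pair's difference changes by a median of 0.4 kcal/mol, against 0.8 kcal/mol for a reaction energy alone, both as sizes; in eight pairs out of ten the change is 0.6 kcal/mol or less; 47 pairs can be ranked in electronic energy, and in free energy the ranking is unchanged in 41, reversed in none and lost, as too close, in 6; this pair is one of the pairs counted for the class. On a further pair from this class, the difference in free energy can be put equal to the one in electronic energy, a rule that is off by 0.6 kcal/mol or less eight times out of ten; of the 47 ranked pairs the ranking survives in 41; a difference changes by 0.4 kcal/mol in the median, a reaction energy on its own shifts by 0.8 kcal/mol: at least twice as much; the accuracy of the harmonic treatment is not what these counts test. This pair's own difference changes by 0.9 kcal/mol between the two settings, outside the rule's 0.6 kcal/mol; in electronic energy as in free energy, the lower reaction energy belongs to the 4-cyanophenyl member.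

How often such an estimate holds was counted on some computed cases of the class; for further cases it may hold less often.

On the same geometries the more reliable ωB97M-V/def2-TZVP gives electronic reaction energies of +26.3 kcal/mol for the 4-cyanophenyl member and +28.9 kcal/mol for the tert-butyl member.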